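`C[C@@H:2](C/[N:7]=[CH:4]/N)[O:3]O`

Which bonds have to be made and broken among C2, O3, C4 and N7 in `C[C@@H:2](C/[N:7]=[CH:4]/N)[O:3]O>>C[C@H:2]1C[N:7]1[C@H:4](N)[O:3]O`?

Sorted by what happens to the bonds, this step stands with steps that start from one molecule, from a public data set, recomputed at one level, in which likewise a carbon-nitrogen bond forms, a carbon-oxygen bond forms, a carbon-oxygen bond breaks and a carbon-nitrogen double bond becomes a single bond. The class takes in which changing bonds share an atom and leaves out all else in a structure; in size the members go up to 9 non-hydrogen atoms.

What does the starting molecule carry at these atoms? It is an open chain. C2 bears a methyl group, a hydrogen, a methylene carbon and O3, and O3 is the inner oxygen of a hydroperoxy group. The methylene carbon joins C2 to N7. N7 carries a double bond to C4, and C4 bears a hydrogen and an amino group.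

Between which labelled atoms do the changes fall? C2-N7 forms, between two atoms that the methylene carbon links in the reactant. C4-O3 forms. C2-O3 breaks. C4-N7 drops to a single bond.

What do the reacting atoms make at the saddle point? C2, N7, C4 and O3 form a ring of four atoms there.

What is new in `C[C@H:2]1C[N:7]1[C@H:4](N)[O:3]O`? It has a three-membered ring of C2, N7 and the methylene carbon. The ring nitrogen N7 bears C4, and C4 now holds the hydroperoxy group through O3, along with its amino group and hydrogen.

In this class one molecule passes through the saddle point; its barriers here are measured from the minimum at the reactant end of the path, at B3LYP-D3(BJ)/def2-SVP, gas phase, on that level's own geometries and harmonic frequencies. To the electronic barrier is added the change in zero-point energy, the energy that a molecule's vibrations keep even at absolute zero. This step's barrier: 73.7 kcal/mol in electronic energy, 71.6 kcal/mol with zero-point energy; the correction is -2.1 kcal/mol. Over 64 counted steps of the class: a median correction of -2.2 kcal/mol, -3.2 kcal/mol to -1.3 kcal/mol for four in five; this step's correction lies inside that range. For a further step of the class: its electronic barrier less 2.2 kcal/mol, margin 1.0 kcal/mol: enough in at least four of five counted steps. What the median correction gives here, 71.5 kcal/mol, misses the computed 71.6 kcal/mol by 0.1 kcal/mol: inside the margin.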